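`[CH3:3][OH:4].CC(C)[N:1]=[C:7](C)C`

The bonds to be made, H3-C7 and H4-N1, and the bonds to be broken, H3-C3 and O4-H4, can be read off the labels of `[CH3:3][OH:4].CC(C)[N:1]=[C:7](C)C>>[CH2:3]=[O:4].CC(C)[NH:1][CH:7](C)C`.

As drawn, from left to right, this step is an uncatalysed transfer of two hydrogens from an alcohol to an imine.

The alcohol is methanol, `[CH3:3][OH:4]`. Its carbon, C3, bears three hydrogens, H3 among them, and a single bond to the oxygen O4, which bears H4. The two hydrogens that are transferred therefore start on neighbouring atoms of one molecule. The other two hydrogens on C3 stay where they are. The imine, `C[C:7](C)=[N:1]C(C)C`, has one double bond, C7-N1, and its two atoms are neighbours as well. C7 carries two methyl groups and no hydrogen. N1 carries an isopropyl group, no hydrogen and a lone pair. Neither molecule contains a ring, and neither bears a formal charge. Six atoms take part in the bond changes: C3, O4, H4 and H3 from the alcohol, C7 and N1 from the imine.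

In the one step as drawn, H3 passes from C3 to C7, and H4 passes from O4 to N1. No atom other than these two hydrogens changes partner between the molecules. The products are formaldehyde, `[CH2:3]=[O:4]`, and diisopropylamine, `CC(C)[NH:1][CH:7](C)C`. In the first, C3-O4 has risen to a double bond, and C3 keeps two hydrogens while O4 bears none. In the second, C7-N1 has dropped to a single bond, N1 now bears the former H4, and C7 now bears the former H3, which turns its carbon and two methyl groups into a second isopropyl group.

Counted from the separated molecules; in this class two molecules meet at the saddle point; all at B3LYP-D3(BJ)/def2-SVP in the gas phase, the geometries and harmonic frequencies too. Zero-point energy is what a molecule's vibrations keep at absolute zero; a barrier takes in its change from starting point to saddle point. This reaction's barrier: 17.8 kcal/mol in electronic energy, 17.6 kcal/mol with zero-point energy; the correction is -0.2 kcal/mol. Over 76 counted reactions of the class: a median of -1.3 kcal/mol, -2.0 kcal/mol to -0.7 kcal/mol for four in five. For a further reaction of the class: its electronic barrier less 1.3 kcal/mol, margin 0.7 kcal/mol: enough in at least four of five counted reactions. For this reaction the median correction gives 16.5 kcal/mol, the computed barrier 17.6 kcal/mol: a gap of 1.1 kcal/mol, outside the margin. This step's electronic barrier is better taken from ωB97M-V/def2-TZVP, which on the same geometries gives 28.6 kcal/mol.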